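Start with the groups at the reacting atoms, which you can read straight off the drawing: `C[N-:9][N+:8]#[C:2]C(F)(F)F.Fc1ccc(C[C:4]#[CH:7])cc1>>C[n:9]1[n:8][c:2](C(F)(F)F)[cH:7][c:4]1Cc1ccc(F)cc1`. As drawn, from left to right, this step is a 1,3-dipolar cycloaddition of a nitrile imine to an alkyne.

What is the molecule with the charges? It is a chain of three atoms, N9, N8 and C2. N9 carries a methyl group and the formal negative charge. N8 carries the formal positive charge and is joined to C2 by a triple bond, and C2 carries a trifluoromethyl group. And its partner? That is a terminal alkyne with the triple bond C7-C4. C7 carries a hydrogen, and C4 carries a methylene group that links it to a para-fluorophenyl ring.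

What stands on the right? You see one molecule, a pyrazole, with no formal charges. It holds a five-membered ring. The ring runs through N9, N8, C2, C7 and C4.

Which bonds are new? Two bonds form. C2-C7 joins the carbon with the trifluoromethyl group to the carbon with the hydrogen, and N9-C4 joins the nitrogen with the methyl group to the carbon with the methylene group.

And what is gone from the left-hand side? You lose two triple bonds: C2-N8 drops from a triple bond to a ring bond, and C7-C4 drops from a triple bond to a ring bond.

Where do the groups end up? The methyl group on N9 and the methylene group on C4 stand on neighbouring ring atoms, and the hydrogen on C7 stands between C2 and C4.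

A reaction energy is the difference between the separate, relaxed molecules of the two sides; electronic energies in the gas phase are used throughout; one set of geometries, optimised at B3LYP-D3(BJ)/def2-SVP, serves both levels.

At M06-2X/def2-TZVP this step's reaction energy is -116.5 kcal/mol; at ωB97M-V/def2-TZVP it is -120.1 kcal/mol; that is a shift of -3.6 kcal/mol.

Among the 384 steps counted for this class, the median shift is -4.0 kcal/mol, with eight of ten between -5.1 kcal/mol and -3.1 kcal/mol; this step, one of those counted, lies inside that span.

Given a further step of the class, the class's rule gives its reaction energy at ωB97M-V/def2-TZVP as the one at M06-2X/def2-TZVP less 4.0 kcal/mol, with a margin of 1.1 kcal/mol, that span's farthest reach from its median; such a margin covers the move from one level to the other and says nothing of the error left at the second.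

For this step the rule yields -116.5 kcal/mol less 4.0 kcal/mol, that is -120.5 kcal/mol, against -120.1 kcal/mol at ωB97M-V/def2-TZVP; the difference, 0.4 kcal/mol, is inside the margin.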